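Methoxy member: `CO/[CH:5]=[CH:1]/[CH:4]=[CH2:8].C[N:9]=[O:7]>>CO[C@@H:5]1[CH:1]=[CH:4][CH2:8][O:7][N:9]1C`. Hydrogen member: `[CH2:5]=[CH:1][CH:4]=[CH2:8].C[N:9]=[O:7]>>C[N:9]1[CH2:5][CH:1]=[CH:4][CH2:8][O:7]1`. Read from left to right, both reactions drawn here are of one class: each is a hetero-Diels-Alder reaction of a diene with a heterodienophile.

The partner is the same in both: nitrosomethane, with a methyl group on N9 and a double bond N9-O7. The same four-carbon chain, C5, C1, C4, C8, serves as the diene in both, with double bonds C5-C1 and C4-C8. Two bonds form, C5-N9 and C8-O7, and none breaks outright. As drawn, N9-O7, C5-C1 and C4-C8 each drop to a single bond, and C1-C4 rises to a double bond. The one change sits on C5: the hydrogen member has a plain methylene end there, butadiene itself, and the methoxy member has one of those hydrogens replaced by a methoxy group. The changed group stands directly on an atom that gains a bond. Each product is a ring of six atoms, O7, N9, C5, C1, C4, C8, with a methyl group on N9 and a double bond C1-C4; in the methoxy member's product, C5 also carries the methoxy group, right beside N9.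

At 1.0 kcal/mol or less a gap counts as too close to call; the barriers are told in electronic energy, all of them at B3LYP-D3(BJ)/def2-SVP; the geometries come from the gas phase for both media; the zero of both barriers is the separated molecules. For the methoxy member the barrier in the gas phase is 12.0 kcal/mol, for the hydrogen member it is 11.6 kcal/mol; with 0.4 kcal/mol between the two, the barriers are too close to call. The barriers in a conductor-like polarizable continuum model of acetonitrile are 12.9 kcal/mol for the methoxy member and 11.7 kcal/mol for the hydrogen member; between the two lies a gap of 1.2 kcal/mol, the hydrogen member being the lower. Set against the gas phase, the conductor-like model of acetonitrile moves the methoxy member's barrier by +0.9 kcal/mol and the hydrogen member's by +0.1 kcal/mol; taken as the hydrogen member's barrier less the methoxy member's, the gap is -0.4 kcal/mol in the gas phase and -1.2 kcal/mol in the conductor-like model of acetonitrile, a move of 0.8 kcal/mol. Over 501 counted pairs, made of 513 reactions of this class, a barrier's move has a median size of 0.9 kcal/mol, a gap's move one of 0.6 kcal/mol, and eight of ten gaps move by no more than 1.3 kcal/mol; 350 of the pairs have a gap that is called in the gas phase: in the conductor-like model of acetonitrile the order is kept in 322 of these, turned round in none and too close to call in 28; the count holds this pair too. If a further pair of this class is in question, carry the gap over from the gas phase to the conductor-like model of acetonitrile unchanged and allow 1.3 kcal/mol, which covers eight cases of ten; a single barrier moves further, though by less than twice as much: 0.9 kcal/mol in the median against 0.6 kcal/mol; the 1.3 kcal/mol comes from the spread of the gaps' moves and holds nothing of the error of the continuum model. Here the gap moves by 0.8 kcal/mol and so lies within the 1.3 kcal/mol that eight of ten keep; in the gas phase the two are too close to call; in the conductor-like model of acetonitrile the hydrogen member has the lower barrier.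

How often such an estimate holds was counted on some computed cases of the class; for further cases it may hold less often.

Each member's transition state is the exo one; the endo paths are not compared here. The gas-phase barriers are better taken from ωB97M-V/def2-TZVP, which on the same geometries gives 21.3 kcal/mol for the methoxy member and 21.9 kcal/mol for the hydrogen member. In acetonitrile, by the same solvent shifts as above, they become 22.2 kcal/mol for the methoxy member and 22.0 kcal/mol for the hydrogen member, so there the two barriers are too close to rank.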